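Take the reaction as drawn, labels on the reacting atoms, and start with the groups sitting there: `O=c1o[cH:1][cH:6][cH:7][cH:4]1.C1CC1[C:5]#[CH:2]>>O=C1O[C@@H:1]2[CH:6]=[CH:7][C@H:4]1[CH:2]=[C:5]2C1CC1`. As drawn, from left to right, this step is a Diels-Alder reaction of a 2-pyrone with an alkyne. What sits at the reacting atoms of the pyrone, a six-membered ring with a carbonyl group? The ring oxygen sits on C1, and the carbonyl carbon sits on C4. And on the alkyne? C5 bears the cyclopropyl group and C2 bears a hydrogen atom: you have a terminal alkyne. Which bonds are new on the product side? Two bonds form, C4-C2 and C1-C5. Which are gone? None; no pair of atoms loses its link. What changes among the multiple bonds? The triple bond C2-C5 becomes a double bond. In the pyrone ring, C6-C1 drops to a single bond, C4-C7 drops to a single bond, and C7-C6 rises to a double bond. What do you get on the product side? One bicyclic molecule with C1 and C4 as bridgeheads. Three bridges link them: C6 and C7, C2 and C5, and the ring oxygen with the carbonyl carbon. Any two of these bridges close a six-membered ring. For both reaction energies the reactant side's energy is taken off the product side's: a difference between the separate, relaxed molecules of the two sides; the class is one in which two molecules become one; energies, geometries and harmonic frequencies alike come from B3LYP-D3(BJ)/def2-SVP, gas phase. This step has an electronic reaction energy of -36.0 kcal/mol; with zero-point energy it stands at -31.7 kcal/mol: a correction of +4.3 kcal/mol. Joining two molecules into one turns part of their free motion into vibrations; each vibration holds zero-point energy even at absolute zero, and the product side carries more of that energy. Whatever the class, over 22,029 computed steps in which two molecules become one, the largest with 28 non-hydrogen atoms, the corrections centre on a median of +4.5 kcal/mol, with four in five between +3.4 kcal/mol and +5.6 kcal/mol; without a class to go by, the estimate is the electronic reaction energy plus 4.5 kcal/mol, give or take 1.1 kcal/mol. That margin comes from the classes counted, most of them cycloadditions, and holds less often outside them. Set apart as this class, 389 counted steps show a median correction of +4.1 kcal/mol, with +3.7 kcal/mol to +4.6 kcal/mol for four in five; the step told here stands inside that range. The class's rule gives a further step's reaction energy with zero-point energy as its electronic reaction energy plus 4.1 kcal/mol, give or take 0.5 kcal/mol, as far as that range reaches from the median; such a margin covers the correction alone and says nothing of how accurate either reaction energy is. Here the rule by the count of molecules yields -31.5 kcal/mol and the calculation -31.7 kcal/mol: a gap of 0.2 kcal/mol, inside that rule's margin of 1.1 kcal/mol. The class's rule yields -36.0 kcal/mol plus 4.1 kcal/mol, that is -31.9 kcal/mol, and leaves 0.2 kcal/mol to the computed -31.7 kcal/mol: inside the class's margin of 0.5 kcal/mol; the two estimates are equally close.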